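Student: One saddle point, yet several numbers get quoted as its barrier: what does "the barrier" of this step actually mean?

Tutor: In `Clc1cccc([C:9]#[N+:4][O-:3])c1.C[C:2]#[C:8]Br>>C[c:2]1[c:9](-c2cccc(Cl)c2)[n:4][o:3][c:8]1Br`, the bonds to make are C9-C2 and O3-C8, and no bond disappears between the two drawings. Read the left side with care. One molecule holds a chain of three atoms, C9, N4 and O3, with the chlorophenyl group on C9, a positive formal charge on N4 and a negative formal charge on O3. C9-N4 is drawn as a triple bond. The other molecule has a methyl group on C2, bromine on C8 and a triple bond C2-C8. On the right, C2, C9, N4, O3 and C8 stand in one ring of five atoms, and the formal charges are gone. The two new bonds tie both ends of the chain to the carbons C2 and C8, and the ring closes. As drawn, from left to right, this step is a 1,3-dipolar cycloaddition of a nitrile oxide to an alkyne.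

What is open? How high does the path climb between these two ends? Counted from which zero, and in which kind of energy? Does the number stay put when the level of theory changes and the geometries stay as they are? And what happens to it in a solvent?

Unless the sentence names something else, read every energy as electronic energy at ωB97M-V/def2-TZVP on geometries from B3LYP-D3(BJ)/def2-SVP in the gas phase and every barrier as measured from the separated molecules. The climb to the saddle point comes out as a barrier of 17.8 kcal/mol at ωB97M-V/def2-TZVP//B3LYP-D3(BJ)/def2-SVP in the gas phase, in electronic energy, above the separated molecules.

Now leave the structures untouched and change only the level used for their energies: the barrier in electronic energy above the separated molecules in the gas phase, always with the saddle point and the minima on both sides as optimised at B3LYP-D3(BJ)/def2-SVP, comes to 14.4 kcal/mol at B3LYP-D3(BJ)/def2-SVP, 16.4 kcal/mol at B3LYP-D3(BJ)/def2-TZVP, 16.6 kcal/mol at PBE0-D3(BJ)/def2-TZVP and 17.8 kcal/mol at ωB97M-V/def2-TZVP. That is one saddle point with four quoted barriers. Each can be set against the level that supplied the geometries. With B3LYP-D3(BJ)/def2-SVP as the reference, B3LYP-D3(BJ)/def2-TZVP//B3LYP-D3(BJ)/def2-SVP gives a barrier, counted from the separated molecules, that is 2.0 kcal/mol higher, in electronic energy in the gas phase. Likewise, with B3LYP-D3(BJ)/def2-SVP as the reference, PBE0-D3(BJ)/def2-TZVP//B3LYP-D3(BJ)/def2-SVP gives a barrier, counted from the separated molecules, that is 2.2 kcal/mol higher, in electronic energy in the gas phase.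

The medium is the last thing varied here, and its comparisons all stay at the level of the geometries. Start with one continuum treatment: the barrier, counted from the separated molecules, moves by 0.9 kcal/mol on the way from the gas phase into a conductor-like polarizable continuum model of acetonitrile, at B3LYP-D3(BJ)/def2-SVP, in electronic energy: the two values count as about the same. A second solvent comes next: the barrier, counted from the separated molecules, moves by 0.6 kcal/mol on the way from the gas phase into a conductor-like polarizable continuum model of toluene, at B3LYP-D3(BJ)/def2-SVP, in electronic energy: the two values count as about the same. A third figure joins them: the barrier, counted from the separated molecules, rises by 1.4 kcal/mol on the way from the gas phase into the SMD (solvation model based on density) continuum model of toluene, at B3LYP-D3(BJ)/def2-SVP, in electronic energy.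

Where does the step lead once the ring is closed? The path has a reaction energy of -73.7 kcal/mol at B3LYP-D3(BJ)/def2-SVP in the gas phase, in electronic energy, between the minima at the two ends of the path. It also has a reaction energy of -80.7 kcal/mol at ωB97M-V/def2-TZVP//B3LYP-D3(BJ)/def2-SVP in the gas phase, in electronic energy, between the minima at the two ends of the path.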